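Here is the structure: `c1c2c(Nc3ccc(cc3)CC(=O)N)n[n:6][c:9]([c:3]2[cH:8]cc1)-[c:1]1[c:7]([CH3:4])ccc[cH:2]1`. A student's one-line question about it runs: how high is the barrier to turning the outer ring about C1-C9? Start at the primary amide, whose carbonyl carbon links through a methylene to a benzene ring. Across that ring an amine nitrogen leads to a six-membered ring holding two adjacent nitrogens, with a benzene ring fused on. Go round past N6 to C9, and from there the bond C1-C9 reaches the last benzene ring, the one that moves. No bond forms or breaks: this is the passage of two linked aromatic rings through one plane. Of the four atoms beside the axis, C2 bears a hydrogen, C7 bears a methyl group, N6 is bare and C3 belongs to a fused ring. In the flat form C7 lines up with N6, and C2 with C3.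

The forecaster, shown only the drawing and the motion, first reasoned that the methyl on C7 and the peri hydrogen H8 together ruled out a flat resting shape, with conjugation across C1-C9 too weak to pull the rings together. The resting twist was put slightly short of perpendicular, as the methyl could lean towards the nitrogen side. This flat form looked the kinder of the two passages, with the bulky methyl going by the small N6 and the small H2 going by H8. The methyl against the nitrogen lone pair seemed cheap, and one of its hydrogens might even turn towards that lone pair with mild attraction. The main cost was taken to be the contact between H2 and H8, like the one in a phenylnaphthalene. The forecaster also pictured C1-C9 stretching, the exocyclic angles splaying and both rings bending, with some regained conjugation offsetting part of the bill. Adding the two contacts and allowing for this relief gave the committed figure.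

Now for the calculation. Behind the geometries and energies stands OrbMol v2 (a neural network potential). The angle between the two ring planes moves from about 65° through 12° at the saddle point to about 65°, and for the twist at the start the guess was 71°, about 6° too wide. The torsion angle C7-C1-C9-C3 measures 166° at the saddle point. C1-C9 measures 1.51 Å in the transition state, against 1.49 Å before the turn and 1.49 Å after the turn. The angle C7-C1-C9 is 121° at all three points. Where C7 passes N6, H4···N6 closes to 2.41 Å in the transition structure, and on the edge where C2 faces C3, the closest contact at the transition state is H2···H8 at 1.63 Å. The potential was built to copy ωB97M-V with def2-TZVPD. Now take the energies, which answer the student. The measure is gas-phase electronic energy, from the first minimum. The end minus the start comes to 0.0 kcal/mol, and the two count as level. The turn itself costs a 15.4 kcal/mol barrier. The path was traced from one starting conformer. The guess of 12.0 kcal/mol for the barrier was 3.4 kcal/mol too low. The passage with C7 facing C3 was not computed.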